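As drawn in `C=[C:9]1[O:4][C:8](=O)[C@:6]1(C)c1ccoc1>>C=[C:9]=[O:4].C[C:6](c1ccoc1)=[C:8]=O`, C6 carries a methyl group and a furan ring, bound through a carbon that is not adjacent to the furan oxygen. C6 is a stereocentre, and its two neighbours in the ring are C8, which bears a carbonyl oxygen, and C9, which bears an exocyclic methylene group. O4 links C8 and C9, closing a four-membered ring of C6, C8, O4 and C9: the reactant is a lactone whose ring oxygen is bound to an alkene carbon. One molecule goes in and two come out, both of them ketenes. The ring comes apart at two opposite bonds: C6-C9 breaks and C8-O4 breaks. No bond forms between atoms that were unconnected in the reactant. C6-C8 rises to a double bond, and O4-C9 rises to a double bond. C9 now bears O4 and its methylene carbon through two double bonds, in the parent ketene. C8 now bears C6 and its oxygen through two double bonds, in the substituted ketene.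

This reaction's class has a card (a summary in numbers, counted over reactions of one class), which rests on 54 reactions of our own computing; each is, as drawn, a [2+2] cycloreversion of a 4-alkylidene beta-lactone to two ketenes; these reactions all start from a beta-lactone with no group at position 3 and an exocyclic double bond at position 4 whose outer carbon bears either one group or methyl and a second group, a 4-isopropylidene beta-lactone with one group at position 3, or a 4-methylene beta-lactone with methyl and a second group at position 3. The level is ωB97M-V/def2-TZVP//B3LYP-D3(BJ)/def2-SVP in the gas phase, the energies are electronic, and a barrier counts from the minimum at the reactant end of the path. Half of the card's barriers lie under 49.7 kcal/mol, half over it; the middle eight tenths reach from 45.1 kcal/mol to 54.1 kcal/mol. Estimating each member by the median of all the others gives a mean absolute error of 2.6 kcal/mol, and 52% of the members come out within two kcal/mol. This reaction's own estimate, made without it, is 49.7 kcal/mol. This reaction's barrier from the calculation itself is 48.8 kcal/mol. Of the card's barriers eight in ten fill a range, and this one lies inside it. Estimate and calculation lie 0.9 kcal/mol apart, the estimate too high; on the mean the card errs by 2.6 kcal/mol, so this miss is the smaller. At the saddle point, for C6-C9 the card's middle eight tenths run from 1.61 Å to 1.77 Å, the card's estimate is 1.65 Å, the calculated length 1.77 Å; for C8-O4 the card's middle eight tenths run from 2.32 Å to 2.46 Å, the card's estimate is 2.42 Å, the calculated length 2.34 Å.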